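Which of the two ways of adding the alkyne to the diene has the lower barrier?

Begin with the drawn structures. In the diene `COC/[CH:1]=[CH:2]/[CH:3]=[CH2:9]`, C1 carries the methoxymethyl group, C9 is the bare methylene end, and C2 and C3 stand between them. In the alkyne `N#C[C:5]#[CH:8]`, C5 carries the cyano group and C8 carries a hydrogen. Each end of the diene must bond to one end of the alkyne, so a ring of six atoms closes, and the ends can pair in two ways.

On the meta path, `COC/[CH:1]=[CH:2]/[CH:3]=[CH2:9].N#C[C:5]#[CH:8]>>COC[C@@H:1]1[CH:2]=[CH:3][CH2:9][C:5](C#N)=[CH:8]1`, C9-C5 and C1-C8 form. In that product C8 stands between the two substituted ring carbons, C1 and C5.

On the ortho path, `COC/[CH:1]=[CH:2]/[CH:3]=[CH2:9].N#C[C:5]#[CH:8]>>COC[C@H:1]1[CH:2]=[CH:3][CH2:9][CH:8]=[C:5]1C#N`, C9-C8 and C1-C5 form. In that product the two substituted carbons, C1 and C5, are bonded to each other.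

On both paths C3-C2 rises to a double bond, C9-C3 and C2-C1 drop to single bonds, and C5-C8 drops to a double bond. Each product keeps the methoxymethyl group on C1 and the cyano group on C5. The fork lies solely in which end of the alkyne meets which end of the diene.

What could be expected from the structures alone? The forecaster judged that the methoxymethyl group would act as a weak donor toward the diene. A donor on C1 should enlarge the highest occupied orbital coefficient at the remote end, C9. The cyano group on C5 should make C8 the site of the largest lowest unoccupied coefficient of the alkyne. The forecaster reasoned that the best orbital match would therefore join C9 to C8 and C1 to C5. The forecaster thought that the meta path would be a mismatch of coefficients. The forecaster expected that the ortho path would have the lower barrier.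

What follows is electronic energy at ωB97M-V/def2-TZVP on geometries from B3LYP-D3(BJ)/def2-SVP in the gas phase, with each barrier counted from the separated molecules, wherever nothing else is named. On the two barriers, the blind forecast that the ortho path would have the lower barrier does not hold: the barrier in electronic energy above the separated molecules at ωB97M-V/def2-TZVP//B3LYP-D3(BJ)/def2-SVP in the gas phase on the ortho path, 17.5 kcal/mol, and that on the meta path, 17.9 kcal/mol, are about the same.

Each path can now be followed to its saddle point. On each path the reacting atoms form a ring of six atoms at the transition state. The bond orders are of Wiberg's kind, in the IAO basis and the charges are IAO charges, at B3LYP-D3(BJ)/def2-SVP. The transition state is early in both paths.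

How far has each new bond come? On the meta path, C9-C5 stands at 23% of its change in bond order at the meta transition state, and C1-C8 stands at 35% of its change in bond order. On the ortho path, C9-C8 stands at 39% of its change in bond order at the ortho transition state, and C1-C5 stands at 15% of its change in bond order. Put as a statement about that one saddle point, at the ortho transition state, C1-C5 is less advanced than C9-C8.

Setting the two paths side by side, the barrier in electronic energy above the separated molecules at ωB97M-V/def2-TZVP//B3LYP-D3(BJ)/def2-SVP in the gas phase of the meta path and that of the ortho path lie 0.4 kcal/mol apart, which counts as about the same. The ortho path and the meta path lie too close to name a winner.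

What charge do the two alkyne carbons carry at the saddle points? The ortho transition state has a charge of -0.13 e on C8 at the ortho transition state and a charge of -0.11 e on C5. The meta transition state has a charge of -0.09 e on C5 at the meta transition state and a charge of -0.14 e on C8. At the two ends of the diene, the two paths are about the same in the charge on C9 and the charge on C1, all at the transition state.

Beyond the saddle points lie the two ring products, which differ in where the cyano group stands relative to the methoxymethyl group. For these products, the reaction energy in electronic energy between the separate, relaxed molecules of the two sides at ωB97M-V/def2-TZVP//B3LYP-D3(BJ)/def2-SVP in the gas phase on the ortho path, -68.1 kcal/mol, and that on the meta path, -68.2 kcal/mol, are about the same.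

One comparison remains, that of the same two saddle points on the method of the geometries. The barrier in electronic energy above the separated molecules at B3LYP-D3(BJ)/def2-SVP in the gas phase on the meta path, 11.9 kcal/mol, is higher than that on the ortho path, 9.3 kcal/mol.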